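`C[C:9]#[C:4]C.c1ccc2c(c1)O[B:6]([Cl:8])O2`

The bonds to be made and broken, C9-B6, C4-Cl8 and B6-Cl8, stand in the reaction `C[C:9]#[C:4]C.c1ccc2c(c1)O[B:6]([Cl:8])O2>>C/[C:9](=[C:4](\C)[Cl:8])[B:6]1Oc2ccccc2O1`. The step drawn here, read from left to right, is a haloboration of an alkyne, boron and the halogen adding to one side over four centres. One molecule is an alkyne of four carbons: C9 and C4 are joined by the triple bond, and each carries one methyl group. The other molecule is a boron compound in which B6 holds Cl8 and two oxygen atoms. These oxygens belong to a five-membered ring made of boron, two oxygens and two neighbouring carbons of a benzene ring. No atom of either molecule bears a formal charge. Two bonds form: C9-B6 joins the boron to one alkyne carbon, and C4-Cl8 joins the chlorine to the other. B6-Cl8 breaks, and Cl8 passes from boron to C4. In the product C9-C4 is a double bond, where the alkyne has a triple bond. C9 bears a methyl group and B6; C4 bears a methyl group and Cl8. As drawn, B6 and Cl8 stand cis across that double bond, and the two methyl groups stand cis as well. Every barrier here is an electronic energy at B3LYP-D3(BJ)/def2-SVP; a solvent model enters by single points alone, on the geometries optimised in the gas phase; barriers are heights above the separated molecules. In the gas phase this step's barrier is 20.8 kcal/mol; in a conductor-like polarizable continuum model of toluene it is 18.5 kcal/mol: the change of medium shifts the barrier by -2.3 kcal/mol. Taking the 87 counted steps of the class together, the shift of the barrier has -1.9 kcal/mol as its median and -3.0 kcal/mol to -0.9 kcal/mol as the span of eight in ten; this step, itself counted, lies within that span. For a further step that belongs to this class, take 1.9 kcal/mol off its barrier in the gas phase to estimate the one in the conductor-like model of toluene, the margin being 1.1 kcal/mol, the farthest that the span runs from its median; the margin speaks of the shift alone and leaves open whether the continuum model is right; with 1.1 kcal/mol of margin on 1.9 kcal/mol, eight cases of ten share the sign of the shift, while its size runs from -3.0 kcal/mol to -0.9 kcal/mol: which way is settled, how far is not. This step's barrier by the rule is 20.8 kcal/mol less 1.9 kcal/mol, which is 18.9 kcal/mol; the calculation in the conductor-like model of toluene gives 18.5 kcal/mol; the gap, 0.4 kcal/mol, lies inside the margin; the barrier in the gas phase, left as it is, lies 2.3 kcal/mol from the value computed in the conductor-like model of toluene.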